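Where along its path does the saddle point of this step lie, and how does that stand among the steps of its class?

Let us begin at the reactant end of the path, before any bond has started to change. With its atoms labelled, the step is drawn as `C[C:10]1=[C:3](Oc2ccccc2)[C:5](=[O:8])[C:9](=[O:4])[O:7]1>>C[C:10]([C:3](Oc1ccccc1)=[C:5]=[O:8])=[O:7].[C-:9]#[O+:4]`. As drawn, from left to right, this step is a loss of carbon monoxide from a furan-2,3-dione to an alpha-oxoketene.

Look at the reactant, `C[C:10]1=[C:3](Oc2ccccc2)[C:5](=[O:8])[C:9](=[O:4])[O:7]1`, and walk round its ring. The ring has five atoms: O7, C9, C5, C3 and C10. O7 is the ring oxygen, bonded to C9 on one side and to C10 on the other. C9 carries O4 as a carbonyl oxygen, and its neighbour C5 carries O8 in the same way. The two carbonyl carbons stand side by side in the ring. C3 and C10 are joined by this ring's one carbon-carbon double bond. C10 bears a methyl group. C3 bears a phenoxy group, bonded through its oxygen. No ring atom carries hydrogen.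

Now go through the changes one bond at a time. Two bonds break, O7-C9 and C9-C5, and both of them end at C9. No new bond forms between atoms that stood apart in the reactant. With those two bonds broken, C9 has no link left to the ring atoms, and it departs with O4 as carbon monoxide, `[C-:9]#[O+:4]`, drawn with a negative charge on C9 and a positive charge on O4. C9-O4 rises to a triple bond.

What remains is the open chain `C[C:10](=[O:7])[C:3](=[C:5]=[O:8])Oc1ccccc1`. O7 stays on C10, and O7-C10 rises to a double bond. C3-C10 drops to a single bond. C5-C3 rises to a double bond. O8 stays on C5, drawn with a double bond in both structures. Read along the chain from its methyl end: C10 with its methyl group and O7 is now an acetyl group, C5 with O8 is the ketene end, and C3 stands between them, still bearing the phenoxy group. The phenyl ring has no bond on the list of changes. One molecule goes in and two come out.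

Your question now comes down to the two breaking bonds at C9: how far have O7-C9 and C9-C5 come at the saddle point, and where does that stand in the class?

Energies are electronic, at B3LYP-D3(BJ)/def2-SVP in the gas phase, counted from the minimum at the reactant end of the path; how far a bond has come means the share made of its change in Wiberg bond order between the path's two ends. The barrier comes to 30.6 kcal/mol, the reaction energy to +22.6 kcal/mol. At the saddle point O7-C9 measures 2.16 Å (bond order 0.20) and C9-C5 measures 2.15 Å (bond order 0.30). 73%: so far, on the mean, the two breaking bonds have come at the saddle point; over 307 steps of the class, computed alike, the median is 68%, and the middle eight tenths run from 66% to 74%: this step lies at the upper edge of that span, within a point of its end. Up to a reaction energy of +19.0 kcal/mol, their median, these steps make up the less uphill half, with saddle points at a median of 67%; the other half at 72%: in this class the bonds have come less far at the saddle points of the less uphill steps; this step is of the more uphill half. Taken class by class, 154 classes computed alike: the classes' saddle points lie at a median of 26% in the third with the most downhill median reaction energies (-108.0 kcal/mol to -35.0 kcal/mol), 39% in the middle third, 51% in the third at the uphill end (-10.0 kcal/mol to +38.3 kcal/mol); this step's class, at +19.0 kcal/mol, belongs to the last third; for related steps textbooks know this direction, the more downhill the earlier the saddle point, as the Hammond postulate. Over the steps of this step's class the bond in O7-C9's place is the further along at the saddle point in 79 of every 100, the one in C9-C5's place in 0; in 21 the two are level or no call can be made; in this step O7-C9 is the further along. In this step's class the bonds have come within 6 points of the class's median in eight of ten or more of the steps: so much to allow for on a next step of the class; less far the less uphill that next step is.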